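Bonds to make and break in `n1(C2CCCC2)c([c:6]cn1)N(C(c1cc(OC)c(c(OC)c1)OC)=O)C[CH:4]=[CH2:3]>>c1nn(C2CCCC2)c2N(C[CH:4][CH2:3][c:6]21)C(=O)c1cc(OC)c(OC)c(OC)c1`: C3-C6 forms and C3-C4 falls to a single bond. What sits beside the reacting atoms? C6 is the carbon with the unpaired electron in the pyrazole ring, right beside the ring carbon that holds the amide nitrogen. C3 is the terminal methylene of the allyl group, and C4 is the next carbon along, joined through one methylene to that same amide nitrogen. The amide nitrogen also carries the trimethoxybenzoyl group, and the ring nitrogen next door carries a cyclopentyl group. As drawn, the step is a six-membered ring closure by an aryl radical on an allyl group. In the product, C4 carries the unpaired electron.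

How close do C6 and C3 come at the saddle point? And how much has the alkene bond C3-C4 stretched there? The alkene bond makes a handy yardstick: the reactant has C3-C4 at 1.32 Å at the path's reactant end. The calculation then shows a C3-C6 length of 2.39 Å in the transition state, alongside C3-C4 at 1.34 Å at the saddle. The closed ring has a C3-C6 separation of 1.50 Å at the path's end, with C3-C4 at 1.49 Å at the path's product end.

How high is the climb to that transition state, and where does the step end? For the energies, barriers start from the minimum on the reactant side, in gas-phase free energy (low modes treated after Grimme, 298 K, 1 atm). The energies and geometries were taken from OrbMol v2, a neural network potential. The climb comes out as a 4.3 kcal/mol barrier. Closing the ring gives a -44.4 kcal/mol reaction energy, from the first minimum to the last. The barrier comes from a single starting conformer. The potential mimics ωB97M-V/def2-TZVPD.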